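Let us begin with what our forecaster had in hand: the two structures, the bonds that change, the level and the medium, and no number of any kind from the calculation. Nothing about the saddle point itself was in view, neither its energy nor its shape. We put the reaction on the board: `CCC(=O)c1cccc([C:5]#[N+:7][S-:2])c1.[CH:1]#[CH:6]>>CCC(=O)c1cccc(-[c:5]2[n:7][s:2][cH:6][cH:1]2)c1`. As drawn, from left to right, this step is a 1,3-dipolar cycloaddition of a nitrile sulfide to an alkyne. Partner A is `CCC(=O)c1cccc([C:5]#[N+:7][S-:2])c1`, which bears S2, C5 and N7, and partner B is `[CH:1]#[CH:6]`, which bears C1 and C6.

Let us read the drawing. C5 carries the aryl ring, and a propanoyl group stands meta to it on that ring. S2 sits at the far end of the chain through N7. Partner B is bare, with only hydrogen on C1 and C6. C5-C1 forms at one end and S2-C6 forms at the other, so a five-membered ring closes.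

What would somebody make of this with only a marker in hand? The forecaster reasoned that a weak, polarized dipole goes over into a stable ring with two strong new bonds. It reasoned that the step should therefore release a great deal of energy. The forecaster concluded that the transition state should lie early, with both forming bonds still long. The forecaster reasoned that C5 should reach for C1 with its compact orbitals. The forecaster argued that sulfur is larger and softer, and it expected S2-C6 to stay the longer of the two. The forecaster judged the nitrile sulfide a reactive dipole and partner B a small molecule. It reasoned that the entropic cost from the preformed complex should be slight, and it expected a barrier on those terms.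

Now we turn to the calculation. The path runs in one stage. The optimised saddle point has C5-C1 at 2.28 Å at the transition state. The forecast of 2.25 Å for C5-C1 is 0.03 Å shorter than the calculated value and counts as a hit. On the sulfur side the same structure has S2-C6 at 2.78 Å. The forecast of 2.55 Å for S2-C6 is 0.23 Å shorter than the calculated value. For scale we write beside them the finished ring, with C5-C1 at 1.44 Å at the product end of the path and S2-C6 at 1.72 Å.

How far have these bonds come in electronic terms? By bond order is meant the Wiberg bond order in the IAO basis, by charge the IAO charge, at B3LYP-D3(BJ)/def2-SVP. At the saddle point we read a bond order of 0.24 for C5-C1 at the transition state and a bond order of 0.22 for S2-C6. The two multiple bonds of the partners stand at a bond order of 2.15 for C5-N7 and a bond order of 2.70 for C1-C6. C5-C1 has made 19% of its change in bond order, and S2-C6 has made 17% of its change in bond order. The two forming bonds have made 18% of their change in bond order on average, and the structure has a synchronicity of 0.95 at the transition state. At the transition state, C5-C1 and S2-C6 are about equally far along. Where on the path does this put the saddle point? The blind forecast that the transition state would be early holds: the saddle point is early.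

Next we look at the electrons that cross between the partners. Partner A has given up 0.03 e of charge at the transition state, and partner B has taken up 0.03 e of charge at the transition state. On the frontier orbitals, the gap from the HOMO of partner B to the LUMO of partner A at B3LYP-D3(BJ)/def2-SVP, 5.6 eV, is smaller than the gap from the HOMO of partner A to the LUMO of partner B at B3LYP-D3(BJ)/def2-SVP, 6.8 eV.

Now for energies, and we fix our convention first. Barriers are counted from the complex of the two partners; unless something else is named they are given in free energy (harmonic, 1 M), in the gas phase, at M06-2X/def2-TZVP//B3LYP-D3(BJ)/def2-SVP. Across the step the calculation has a -71.6 kcal/mol reaction energy in free energy (harmonic, 1 M) between the minima at the two ends of the path at M06-2X/def2-TZVP//B3LYP-D3(BJ)/def2-SVP in the gas phase. What does it cost to bring the partners into shape? The electronic distortion energy of partner B at B3LYP-D3(BJ)/def2-SVP in the gas phase, 5.3 kcal/mol, is smaller than that of partner A, 14.3 kcal/mol. And what of the contact between them? Here we write down an electronic interaction energy of -12.0 kcal/mol between the two distorted partners at the transition state at B3LYP-D3(BJ)/def2-SVP in the gas phase. And how high is the climb from the complex, level by level? With the saddle point and the minima on both sides kept as optimised at B3LYP-D3(BJ)/def2-SVP, the barrier in free energy (harmonic, 1 M) above the complex of the two partners in the gas phase comes to 15.2 kcal/mol at B3LYP-D3(BJ)/def2-SVP, 14.6 kcal/mol at B3LYP-D3(BJ)/6-31G(d), 15.2 kcal/mol at B3LYP-D3(BJ)/def2-TZVP, 17.1 kcal/mol at ωB97M-V/def2-TZVP and 17.9 kcal/mol at M06-2X/def2-TZVP. The blind forecast of 19.5 kcal/mol for the barrier in free energy (harmonic, 1 M) above the complex of the two partners at M06-2X/def2-TZVP//B3LYP-D3(BJ)/def2-SVP in the gas phase lies 1.6 kcal/mol over the calculated value and counts as a hit.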